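The forecaster had before it the drawn structures of one step, `C/[C:6](=[C:4](\[O-:8])[CH2:2]C)[NH+:3]=[CH2:7]>>C[C:6](=[C:4]=[O:8])[NH:3][CH2:7][CH2:2]C`, the list of bonds that change, and the method to be used; it had no geometry, no energy and no bond order. What the drawing offers is soon told. The reactant `[CH2:7]=[NH+:3]/[C:6](C)=[C:4](/[O-:8])[CH2:2]C` carries a formal positive charge on N3, which is doubly bonded to the methylene carbon C7, and a formal negative charge on O8, which sits on C4. C6 joins the two parts, being bonded to both N3 and C4. The ethyl group is attached to C4 through C2. In the product `C[CH2:2][CH2:7][NH:3][C:6](C)=[C:4]=[O:8]` both formal charges are gone. C2-C4 breaks, C7-C2 forms, and C7-N3 drops to a single bond, while C4-O8 rises to a double bond and C4 stands between C6 and O8 with a double bond to each.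

From this the forecaster reasoned that two influences would oppose each other. It reasoned that a charge-separated reactant with no medium around it should lie high in energy, so that cancelling both charges should make the step strongly exothermic. Against this, the forecaster argued that a saturated carbon would migrate poorly, since it could not keep good overlap with both termini at once. The forecaster judged that the termini were electronically suited to each other, and it expected the barrier to come out below that of an alkyl shift in a neutral molecule. Because of the exothermicity, the forecaster expected a transition state displaced toward the reactant. The breaking bond should then be stretched only a little, and the forming bond should still be long.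

The geometry comes before the energies. In the starting minimum the calculation has C2-C4 measuring 1.52 Å at the reactant end of the path, and the bond to be made ends as C7-C2 measuring 1.54 Å at the product end of the path. The optimised saddle point has C7-C2 measuring 2.16 Å at the transition state. On this distance, the forecast of 2.30 Å for C7-C2 is 0.14 Å longer than the calculated value and counts as a hit. The departing bond appears there as C2-C4 measuring 2.09 Å. The forecast of 1.92 Å for C2-C4 is 0.17 Å shorter than the calculated value. The structure is characterised by a single imaginary frequency of 599i cm-1, and within that mode C7-C2 makes up 49% of the stretching of the two forming and breaking bonds in the imaginary mode.

How far the bonding has changed is a separate question from distance. For it, the bond orders are of Wiberg's kind, in the IAO basis and the charges are IAO charges, at B3LYP-D3(BJ)/def2-SVP. At the saddle point C7-C2 has made 41% of its change in bond order at the transition state, and C2-C4 has made 56% of its change in bond order. Averaged, the two forming and breaking bonds have made 49% of their change in bond order on average. As to where the saddle point lies along the path, the blind forecast that the transition state would be early does not hold: the saddle point is central.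

The energies remain. Their convention is stated once: what follows is electronic energy at ωB97M-V/def2-TZVP on geometries from B3LYP-D3(BJ)/def2-SVP in the gas phase wherever nothing else is named, with each barrier counted from the minimum at the reactant end of the path. Between the end points the computation yields a -13.5 kcal/mol reaction energy in electronic energy between the minima at the two ends of the path at ωB97M-V/def2-TZVP//B3LYP-D3(BJ)/def2-SVP in the gas phase. The migration of C2 has a barrier in electronic energy above the minimum at the reactant end of the path at ωB97M-V/def2-TZVP//B3LYP-D3(BJ)/def2-SVP in the gas phase that comes to 45.2 kcal/mol. For the height of this step, the blind forecast of 27.0 kcal/mol for the barrier in electronic energy above the minimum at the reactant end of the path at ωB97M-V/def2-TZVP//B3LYP-D3(BJ)/def2-SVP in the gas phase lies 18.2 kcal/mol under the calculated value.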